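How high is the barrier for this ring? I turn to the drawing.

`[CH2:2]1[CH2:8][N:3]([CH2:4][CH2:1][N:7]1c1sc2c(cc(cc2[N+](=O)[O-])C(F)(F)F)c(=O)n1)[c:6]1[n:5]ccs1`

I read the labels first. One saturated ring holds N3 and N7 opposite each other. The moving atoms run C1-C4-N3-C8-C2-N7, and N7 closes back onto C1. N3 carries a thiazole through C6, with N5 beside C6 in that ring. N7 carries a fused system: a ring with a carbonyl and a sulfur, joined to a benzene ring that bears a nitro group and a trifluoromethyl group. No bond forms or breaks: this is a piperazine ring leaving its chair. I note that the two aryl ends sit at opposite corners. The energies and structures are those of a neural network potential named OrbMol v2.

The forecaster reasoned that both ring nitrogens carried electron-poor heteroaryl groups, with N7 held almost planar by the strongly pulled fused ring and N3 somewhat flattened by the thiazole at C6. The ring therefore looked like one with two flattened corners, cheap to invert, with partial double-bond character in the bonds to the aryl groups. The main cost, the forecaster judged, lay in eclipsing around C1-C4 and C2-C8 on the way out of the chair. Twisting of the aryl planes away from the best overlap with the nitrogen lone pairs seemed to add a little, above all at N7. Flat nitrogens, with no axial substituent and fewer gauche contacts, suggested a twist-boat less penalised than in cyclohexane, and some relief of strain between the ring methylenes and the aryl groups seemed to help too. The remote nitro and trifluoromethyl groups were thought to matter only through conjugation, with no direct contact between the two aryl ends.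

Now I read the result. First I follow the shape. The ring starts as a chair and ends as a twist-boat. I track the whole ring. The ring's puckering amplitude moves from 0.55 Å through 0.63 Å at the transition state to 0.75 Å. I check N7 next. The angle sum at N7 goes from about 360° in the chair to 359° in the transition structure and to about 360° in the twist-boat. Then I turn to N3 and its bond to the thiazole. The departure from flat about N3-C6 is about 25° at the transition state. Next come the energies. Barriers count from the starting form, as gas-phase electronic energy, save where noted. The path demands a climb of 5.7 kcal/mol in electronic energy to the saddle point and carries a free energy barrier of 5.8 kcal/mol at 298 K (low modes treated after Grimme). The path was followed from a single initial conformer. I set the forecast beside this. The forecast of 10.3 kcal/mol for the barrier in electronic energy proved 4.6 kcal/mol too high. Now I turn to the end of the step. The step ends 3.5 kcal/mol above its start in electronic energy. In free energy at 298 K, end minus start is 3.5 kcal/mol. I hold the forecast up once again. The guess for the end minus the start in electronic energy, 5.6 kcal/mol, turned out 2.1 kcal/mol too high. The potential imitates ωB97M-V in def2-TZVPD. I also note 2.2 kcal/mol in electronic energy for the reverse step. Other ways out of this chair, and the other chair, were not computed.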